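`COC(=O)c1ccc([C@H:3]([CH3:4])[O:1][C:2](C)=[O:6])cc1`

Start with the ring of six atoms at the saddle point, C3, C4, H4, O6, C2 and O1, in this reaction: `COC(=O)c1ccc([C@H:3]([CH3:4])[O:1][C:2](C)=[O:6])cc1>>COC(=O)c1ccc([CH:3]=[CH2:4])cc1.C[C:2](=[O:1])[OH:6]`. As drawn, from left to right, this step is an ester pyrolysis (syn elimination of an acid from a carboxylic or carbonic ester).

What can you read off the drawing? C3 carries the benzene ring and the ester oxygen O1, and C4 is the methyl carbon joined to it. O6 is the carbonyl oxygen of the same ester group. Which bonds must change? H4-C4 breaks and H4-O6 forms, and C3-O1 breaks in the same step. C4-C3 rises to a double bond, O1-C2 rises to a double bond, and C2-O6 drops to a single bond.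

The drawing ends there, and two questions stay open. How high is the barrier, and what is the reaction energy? And how far do those numbers differ from one level to the next?

The saddle point and the minima on both sides were optimised at B3LYP-D3(BJ)/def2-SVP in gas phase, and every other level here is a single point on those geometries. Unless something else is named, an energy here is an electronic energy at B3LYP-D3(BJ)/def2-SVP in the gas phase, and a barrier is counted from the reactant at its lowest located minimum. Your starting point is a barrier in electronic energy above the reactant at its lowest located minimum at B3LYP-D3(BJ)/def2-SVP in the gas phase that comes to 43.9 kcal/mol. Beside it stands a 19.0 kcal/mol reaction energy in electronic energy between the separate, relaxed molecules of the two sides at B3LYP-D3(BJ)/def2-SVP in the gas phase.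

Now change the basis set alone and take B3LYP-D3(BJ)/6-31G(d). The calculation gives a barrier in electronic energy above the reactant at its lowest located minimum at B3LYP-D3(BJ)/6-31G(d)//B3LYP-D3(BJ)/def2-SVP in the gas phase that comes to 45.9 kcal/mol. Next to that barrier comes a 22.6 kcal/mol reaction energy in electronic energy between the separate, relaxed molecules of the two sides at B3LYP-D3(BJ)/6-31G(d)//B3LYP-D3(BJ)/def2-SVP in the gas phase. In electronic energy in the gas phase, the change from B3LYP-D3(BJ)/def2-SVP to B3LYP-D3(BJ)/6-31G(d)//B3LYP-D3(BJ)/def2-SVP raises the barrier, counted from the reactant at its lowest located minimum, by 2.0 kcal/mol.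

Keep that basis set and take B3LYP/6-31G(d). What do you find there? You find a barrier in electronic energy above the reactant at its lowest located minimum at B3LYP/6-31G(d)//B3LYP-D3(BJ)/def2-SVP in the gas phase that comes to 46.3 kcal/mol. With it goes a 17.7 kcal/mol reaction energy in electronic energy between the separate, relaxed molecules of the two sides at B3LYP/6-31G(d)//B3LYP-D3(BJ)/def2-SVP in the gas phase. In electronic energy in the gas phase, the change from B3LYP-D3(BJ)/def2-SVP to B3LYP/6-31G(d)//B3LYP-D3(BJ)/def2-SVP raises the barrier, counted from the reactant at its lowest located minimum, by 2.4 kcal/mol.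

Now take another functional on the first basis set: ωB97X-D/def2-SVP. Here the computed value is a barrier in electronic energy above the reactant at its lowest located minimum at ωB97X-D/def2-SVP//B3LYP-D3(BJ)/def2-SVP in the gas phase that comes to 50.5 kcal/mol. Beside it stands a 21.5 kcal/mol reaction energy in electronic energy between the separate, relaxed molecules of the two sides at ωB97X-D/def2-SVP//B3LYP-D3(BJ)/def2-SVP in the gas phase. In electronic energy in the gas phase, the change from B3LYP-D3(BJ)/def2-SVP to ωB97X-D/def2-SVP//B3LYP-D3(BJ)/def2-SVP raises the barrier, counted from the reactant at its lowest located minimum, by 6.6 kcal/mol.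

What about that functional on the other basis set, ωB97X-D/def2-TZVP? The answer is a barrier in electronic energy above the reactant at its lowest located minimum at ωB97X-D/def2-TZVP//B3LYP-D3(BJ)/def2-SVP in the gas phase that comes to 49.1 kcal/mol. Next to it comes a 17.2 kcal/mol reaction energy in electronic energy between the separate, relaxed molecules of the two sides at ωB97X-D/def2-TZVP//B3LYP-D3(BJ)/def2-SVP in the gas phase. In electronic energy in the gas phase, the change from B3LYP-D3(BJ)/def2-SVP to ωB97X-D/def2-TZVP//B3LYP-D3(BJ)/def2-SVP raises the barrier, counted from the reactant at its lowest located minimum, by 5.2 kcal/mol.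

One level remains, ωB97M-V/def2-TZVP. For this saddle point you get a barrier in electronic energy above the reactant at its lowest located minimum at ωB97M-V/def2-TZVP//B3LYP-D3(BJ)/def2-SVP in the gas phase that comes to 50.0 kcal/mol. With it goes an 18.0 kcal/mol reaction energy in electronic energy between the separate, relaxed molecules of the two sides at ωB97M-V/def2-TZVP//B3LYP-D3(BJ)/def2-SVP in the gas phase. In electronic energy in the gas phase, the change from B3LYP-D3(BJ)/def2-SVP to ωB97M-V/def2-TZVP//B3LYP-D3(BJ)/def2-SVP raises the barrier, counted from the reactant at its lowest located minimum, by 6.1 kcal/mol.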